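Look at the drawing: `COc1ccc(/[CH:7]=[CH:3]\[O:6][CH2:5][CH:4]=[CH2:1])cc1>>COc1ccc([C@H:7]([CH2:1][CH:4]=[CH2:5])[CH:3]=[O:6])cc1`. On the left, C7 carries a benzene ring with a methoxy group para to it, and C7 is double-bonded to C3. C3 holds O6, and O6 leads through C5 into the allyl group. C4 is the middle carbon of that group, and C1 is its terminal methylene. On the right, C7 is joined to C1, and C3 is the carbon of an aldehyde.

The step drawn here, read from left to right, is a Claisen-type [3,3]-sigmatropic rearrangement of an allyl vinyl or allyl aryl ether, sulfide or amine.

The C7-C1 bond forms and the O6-C5 bond breaks. C7-C3 drops to a single bond and C3-O6 rises to a double bond. C4-C1 drops to a single bond and C5-C4 rises to a double bond.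

From the structures, the aryl ring on C7 should be conjugated with the C7-C3 double bond, and that conjugation would be lost in the step. The forecaster reasoned that this loss should raise the barrier somewhat and make the reaction less downhill. The forecaster argued that the ring should also ease positive character at C7, and that this would partly offset the loss, but was probably mistaken about that charge, since C7 is the electron-rich carbon of the enol ether. It reasoned that the new carbonyl group would drive the reaction downhill. The forecaster expected a barrier modestly raised by the conjugation and a reaction moderately downhill.

Now for the numbers: the level is ωB97M-V/def2-TZVP//B3LYP-D3(BJ)/def2-SVP in the gas phase, the energies are given in electronic energy and a barrier is counted from the reactant at its lowest located minimum, unless something else is named. At the saddle point the reacting atoms form a ring of six atoms, a chair. The calculation gives a barrier that comes to 30.8 kcal/mol above the reactant at its lowest located minimum, in electronic energy at ωB97M-V/def2-TZVP//B3LYP-D3(BJ)/def2-SVP in the gas phase. On the height of this climb, the blind forecast of 30.0 kcal/mol for the barrier in electronic energy above the reactant at its lowest located minimum at ωB97M-V/def2-TZVP//B3LYP-D3(BJ)/def2-SVP in the gas phase was 0.8 kcal/mol too low, which counts as a hit.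

Zero-point energy is the energy of vibration that a molecule keeps even in its lowest state. With it included, the climb stands as a barrier that comes to 29.6 kcal/mol above the reactant at its lowest located minimum, in electronic energy with zero-point energy at ωB97M-V/def2-TZVP//B3LYP-D3(BJ)/def2-SVP in the gas phase. Enthalpy comes next, with a barrier that comes to 29.1 kcal/mol above the reactant at its lowest located minimum, in enthalpy at ωB97M-V/def2-TZVP//B3LYP-D3(BJ)/def2-SVP in the gas phase. Free energy brings a barrier that comes to 31.2 kcal/mol above the reactant at its lowest located minimum, in free energy (harmonic, 1 atm) at ωB97M-V/def2-TZVP//B3LYP-D3(BJ)/def2-SVP in the gas phase. The barrier, counted from the reactant at its lowest located minimum, moves by 0.4 kcal/mol when free energy (harmonic, 1 atm) takes the place of electronic energy at B3LYP-D3(BJ)/def2-SVP in the gas phase: the two values count as about the same. With the low modes treated after Grimme, the entry is a barrier that comes to 30.5 kcal/mol above the reactant at its lowest located minimum, in free energy (low modes after Grimme, 1 atm) at ωB97M-V/def2-TZVP//B3LYP-D3(BJ)/def2-SVP in the gas phase. The standard state comes at the end of the list, with a barrier that comes to 31.2 kcal/mol above the reactant at its lowest located minimum, in free energy (harmonic, 1 M) at ωB97M-V/def2-TZVP//B3LYP-D3(BJ)/def2-SVP in the gas phase for the harmonic treatment and a barrier that comes to 30.5 kcal/mol above the reactant at its lowest located minimum, in free energy (low modes after Grimme, 1 M) at ωB97M-V/def2-TZVP//B3LYP-D3(BJ)/def2-SVP in the gas phase for the low-mode one.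

The count can also start from the other end of the choice of zero, and from there the calculation has a barrier that comes to 31.0 kcal/mol above the minimum at the reactant end of the path, in electronic energy at ωB97M-V/def2-TZVP//B3LYP-D3(BJ)/def2-SVP in the gas phase.

Where does the step lead? The path ends with a -11.9 kcal/mol reaction energy between the minima at the two ends of the path, in electronic energy at B3LYP-D3(BJ)/def2-SVP in the gas phase. The step also has a -14.4 kcal/mol reaction energy between the minima at the two ends of the path, in electronic energy at ωB97M-V/def2-TZVP//B3LYP-D3(BJ)/def2-SVP in the gas phase. The calculation adds a -17.1 kcal/mol reaction energy between the reactant and the product, each at its lowest located minimum, in electronic energy at ωB97M-V/def2-TZVP//B3LYP-D3(BJ)/def2-SVP in the gas phase. The blind forecast of -14.0 kcal/mol for the reaction energy in electronic energy between the reactant and the product, each at its lowest located minimum at ωB97M-V/def2-TZVP//B3LYP-D3(BJ)/def2-SVP in the gas phase was 3.1 kcal/mol too high.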